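In the reactant `[CH2:9]=[C:8](C)[CH2:1][S@:6](C)=[N:3]C(=O)c1cccnc1`, sulfur S6 carries a methyl group, the nitrogen N3 and the methylene carbon C1. C1 is joined to C8, which bears a methyl group and a double bond to the methylene end C9. On N3 sits an acyl group whose carbonyl carbon is joined to a pyridine ring. The step is drawn as `C[C:8](=[CH2:9])[CH2:1][S@:6](C)=[N:3]C(=O)c1cccnc1>>C[C:8]([CH2:9][N:3](C(=O)c1cccnc1)[S:6]C)=[CH2:1]`. As drawn, from left to right, this step is a [2,3] rearrangement of an allyl sulfilimine to an N-allyl sulfenamide. Along it, C9-N3 forms and C1-S6 breaks, while C8-C1 gains double-bond character and C9-C8 and N3-S6 each drop to a single bond.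

From the structures one would expect a single cyclic motion with no charged intermediate. The forecaster reasoned that the polarised sulfur-nitrogen linkage would make N3 a ready nucleophile toward C9. The acyl group on N3 should slow that attack slightly. The forecaster expected the methyl group on C8 to support positive character developing at that carbon, but this premise is probably mistaken, since an allyl unit carries such charge mainly on its ends, here C1 and C9. The forecaster also expected the reaction to be clearly downhill. It reasoned that a much stronger carbon-nitrogen bond would be gained and that the formal charge separation would disappear. It held that a normal amide and a more substituted alkene should favour the product as well, but it was mistaken about the alkene, which is equally substituted in reactant and product.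

What follows is electronic energy at ωB97M-V/def2-TZVP on geometries from B3LYP-D3(BJ)/def2-SVP in the gas phase, with each barrier counted from the reactant at its lowest located minimum, wherever nothing else is named. The saddle point stands at a 24.9 kcal/mol barrier at ωB97M-V/def2-TZVP//B3LYP-D3(BJ)/def2-SVP in the gas phase, in electronic energy, above the reactant at its lowest located minimum. Concerning the height of this saddle point, the blind forecast of 21.0 kcal/mol for the barrier in electronic energy above the reactant at its lowest located minimum at ωB97M-V/def2-TZVP//B3LYP-D3(BJ)/def2-SVP in the gas phase lies 3.9 kcal/mol under the calculated value.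

Zero-point energy enters next, and the calculation has a 23.9 kcal/mol barrier at ωB97M-V/def2-TZVP//B3LYP-D3(BJ)/def2-SVP in the gas phase, in electronic energy with zero-point energy, above the reactant at its lowest located minimum. The enthalpy of activation is the difference in enthalpy between the saddle point and the reactant minimum, with zero-point and thermal terms included in each. Its value here is a 23.7 kcal/mol barrier at ωB97M-V/def2-TZVP//B3LYP-D3(BJ)/def2-SVP in the gas phase, in enthalpy, above the reactant at its lowest located minimum. On the geometry's own method, at B3LYP-D3(BJ)/def2-SVP in the gas phase, enthalpy in place of electronic energy lowers the barrier, counted from the reactant at its lowest located minimum, by 1.2 kcal/mol. Turning to free energy yields a 24.6 kcal/mol barrier at ωB97M-V/def2-TZVP//B3LYP-D3(BJ)/def2-SVP in the gas phase, in free energy (harmonic, 1 atm), above the reactant at its lowest located minimum. The other standard state gives a 24.6 kcal/mol barrier at ωB97M-V/def2-TZVP//B3LYP-D3(BJ)/def2-SVP in the gas phase, in free energy (harmonic, 1 M), above the reactant at its lowest located minimum. Treating the low modes after Grimme gives a 24.2 kcal/mol barrier at ωB97M-V/def2-TZVP//B3LYP-D3(BJ)/def2-SVP in the gas phase, in free energy (low modes after Grimme, 1 atm), above the reactant at its lowest located minimum. With that treatment and the other standard state, the value is a 24.2 kcal/mol barrier at ωB97M-V/def2-TZVP//B3LYP-D3(BJ)/def2-SVP in the gas phase, in free energy (low modes after Grimme, 1 M), above the reactant at its lowest located minimum.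

The structures now stay fixed while the method changes. With the saddle point and the minima on both sides kept as optimised at B3LYP-D3(BJ)/def2-SVP, the barrier in electronic energy above the reactant at its lowest located minimum in the gas phase comes to 13.9 kcal/mol at B3LYP-D3(BJ)/def2-SVP, 18.0 kcal/mol at PBE0-D3(BJ)/def2-SVP, 21.7 kcal/mol at ωB97X-D/6-311+G(d,p), 20.8 kcal/mol at ωB97X-D/def2-SVP and 24.9 kcal/mol at ωB97M-V/def2-TZVP. Each of the following offsets is taken against the method that supplied the geometries. With B3LYP-D3(BJ)/def2-SVP as the reference, PBE0-D3(BJ)/def2-SVP//B3LYP-D3(BJ)/def2-SVP gives a barrier, counted from the reactant at its lowest located minimum, that is 4.1 kcal/mol higher, in electronic energy in the gas phase. For the double-zeta basis, with B3LYP-D3(BJ)/def2-SVP as the reference, ωB97X-D/def2-SVP//B3LYP-D3(BJ)/def2-SVP gives a barrier, counted from the reactant at its lowest located minimum, that is 6.9 kcal/mol higher, in electronic energy in the gas phase. The remaining comparison is this one: with B3LYP-D3(BJ)/def2-SVP as the reference, ωB97X-D/6-311+G(d,p)//B3LYP-D3(BJ)/def2-SVP gives a barrier, counted from the reactant at its lowest located minimum, that is 7.8 kcal/mol higher, in electronic energy in the gas phase.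

The step ends at a -15.5 kcal/mol reaction energy at ωB97M-V/def2-TZVP//B3LYP-D3(BJ)/def2-SVP in the gas phase, in electronic energy, between the reactant and the product, each at its lowest located minimum. The blind forecast of -21.0 kcal/mol for the reaction energy in electronic energy between the reactant and the product, each at its lowest located minimum at ωB97M-V/def2-TZVP//B3LYP-D3(BJ)/def2-SVP in the gas phase lies 5.5 kcal/mol under the calculated value. The path itself spans a -13.4 kcal/mol reaction energy at ωB97M-V/def2-TZVP//B3LYP-D3(BJ)/def2-SVP in the gas phase, in electronic energy, between the minima at the two ends of the path. The geometry's own method gives a -20.3 kcal/mol reaction energy at B3LYP-D3(BJ)/def2-SVP in the gas phase, in electronic energy, between the minima at the two ends of the path.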